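In `CC[N+:2](=[CH2:6])[O-:5].C/[N:9]=[CH:3]/CC(F)F>>CC[N:2]1[CH2:6][N:9](C)[C@H:3](CC(F)F)[O:5]1`, the bonds to be made are C6-N9 and O5-C3. As drawn, from left to right, this step is a 1,3-dipolar cycloaddition of a nitrone to an imine. C6-N2 drops to a single bond, and N9-C3 drops to a single bond; no link between two atoms of the reactants is gone entirely. In the nitrone, N2 bears the formal positive charge and an ethyl group; it is double-bonded to C6, a methylene carbon, and single-bonded to O5, which bears the formal negative charge. In the imine, N9 carries a methyl group, and C3 carries one hydrogen and a difluoroethyl group, in which a methylene links C3 to a carbon bearing two fluorine atoms. The methyl and difluoroethyl groups are drawn trans across the double bond. The product is a single molecule without formal charges, built on a ring of five atoms in which C6 is a methylene between N2 and N9, C3 lies between N9 and O5, and O5 is bonded to N2. C3 is a stereocentre in the product, drawn with one defined configuration and bearing hydrogen, the difluoroethyl group, N9 and O5. All energies are electronic energies in the gas phase; by reaction energy is meant the difference between the separate, relaxed molecules of the two sides; one set of geometries, optimised at B3LYP-D3(BJ)/def2-SVP, serves both levels. This step's reaction energy is -24.8 kcal/mol at B3LYP-D3(BJ)/def2-SVP and -16.4 kcal/mol at B3LYP-D3(BJ)/def2-TZVP, a shift of +8.4 kcal/mol. Within the class, over 73 counted steps, the shift has its median at +7.7 kcal/mol; +6.9 kcal/mol to +9.6 kcal/mol holds eight of ten; this step is among those counted and lies inside that span. Given a further step of the class, its reaction energy at B3LYP-D3(BJ)/def2-SVP plus 7.7 kcal/mol stands for the one at B3LYP-D3(BJ)/def2-TZVP, allowing 1.9 kcal/mol, as far as that span reaches from the median; what the margin covers is the shift's spread among the counted steps, not the error of either level. This step by the rule: -24.8 kcal/mol plus 7.7 kcal/mol comes to -17.1 kcal/mol, against -16.4 kcal/mol at B3LYP-D3(BJ)/def2-TZVP, a gap of 0.7 kcal/mol, inside the margin. On the same geometries the more reliable ωB97M-V/def2-TZVP gives this step a reaction energy of -27.6 kcal/mol.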